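Look at the two bonds that change when `C1O[C@H]1[C@H:7]1C[NH:8]1` turns into `C1O[C@H]1[C-:7]1C[NH2+:8]1`: C7-H7 breaks, and N8-H7 forms. Which other reactions change the same two bonds? Hold that question for a moment and read the drawings with me.

The reactant `C1[NH:8][C@H:7]1[C@H]1CO1` has two three-membered rings joined by a single carbon-carbon bond: one ring holds an oxygen, the other holds the nitrogen N8. C7 is a ring carbon, bonded directly to N8, and it carries H7. In the product `C1[NH2+:8][C-:7]1[C@H]1CO1` both rings are still there. What is new? N8 now holds two hydrogens and a formal positive charge, and C7 holds a formal negative charge. The hydrogen has moved from one atom to its direct neighbour, so the reacting atoms H7, C7 and N8 close a ring of three atoms at the saddle point.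

Now back to the question. By what do we sort this reaction among others? The class is defined by the bonds that form and break (N8-H7 forms, and C7-H7 breaks), by one reactant molecule and by the data set of Grambow, Pattanaik and Green, computed anew at B3LYP-D3(BJ)/def2-SVP; nothing else is shared by rule. The numbers of the class are counted over 52 of the reactions of this class from the data set of Grambow, Pattanaik and Green that we have computed anew, drawn by lot, each with a path of our own that joins its two ends.

You want an energy next, and you need to know what kind of energy it is. The convention is this: what follows is electronic energy at ωB97M-V/def2-TZVP on geometries from B3LYP-D3(BJ)/def2-SVP in the gas phase wherever nothing else is named, with each barrier counted from the minimum at the reactant end of the path.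

How closely does such a card come to its own members? The test over them yields a mean absolute error of 7.1 kcal/mol for the card's own estimate of the barrier in electronic energy (the median of the other members), each member left out in turn. Keep that figure beside you as a yardstick for what comes next.

Where does the class sit? Our anchor is a median barrier of the class of 75.6 kcal/mol in electronic energy above the minimum at the reactant end of the path. Around it the spread runs from a 10th-percentile barrier of the class of 66.1 kcal/mol to a 90th-percentile barrier of the class of 88.1 kcal/mol. The card also has a median reaction energy of the class of 49.7 kcal/mol in electronic energy. Remember that a median is a median and is not this reaction's own barrier.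

What does the card say about our molecule, then? For this reaction, the class card's estimate of 75.7 kcal/mol for the barrier in electronic energy above the minimum at the reactant end of the path at ωB97M-V/def2-TZVP//B3LYP-D3(BJ)/def2-SVP in the gas phase, made without this reaction, came out 11.4 kcal/mol too high.

And the case itself? The path through the saddle point has a 64.3 kcal/mol barrier in electronic energy above the minimum at the reactant end of the path at ωB97M-V/def2-TZVP//B3LYP-D3(BJ)/def2-SVP in the gas phase. On its other side, the charge-separated product lies at a reaction energy of 45.2 kcal/mol in electronic energy between the minima at the two ends of the path at ωB97M-V/def2-TZVP//B3LYP-D3(BJ)/def2-SVP in the gas phase. As for the place of the saddle point on the path, this is a central transition state.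

Now the geometry. How long do the two changing bonds become in the class? Toward the long end, the card has a 90th-percentile N8-H7 length of 1.27 Å at the transition states of the class and a 90th-percentile C7-H7 length of 1.60 Å. What does the card say for the forming bond in our molecule? Here the class card's estimate of 1.18 Å for N8-H7 at the transition state, made without this reaction, came out 0.01 Å too short. For the breaking bond, the class card's estimate of 1.39 Å for C7-H7 at the transition state, made without this reaction, came out 0.02 Å too long. The optimised saddle point of this reaction itself has lengths of 1.19 Å for N8-H7 and 1.37 Å for C7-H7 at the transition state.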